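Take the reaction as drawn, and read it for the groups on and beside its reacting atoms: `C[SiH:8](C)[O:4]/[C:1](C(F)(F)F)=[CH:9]\[C:7](C(F)F)=[O:6]>>C[SiH:8](C)[O:6]/[C:7](C(F)F)=[CH:9]\[C:1](C(F)(F)F)=[O:4]`. As drawn, from left to right, this step is a 1,5-shift of a silyl group between the two oxygens of a silyl enol ether of a 1,3-dicarbonyl compound.

Start at the silicon. Si8 carries two methyl groups and one hydrogen, and its remaining bond runs to O4. What is O4 attached to? O4 sits on C1, and C1 also carries the trifluoromethyl group and a double bond to C9. C9 is the middle carbon of the chain, and the one substituent it bears is a hydrogen. Its other neighbour is C7, which carries the difluoromethyl group and a double bond to O6. You now have a silylated oxygen, O4, and a carbonyl oxygen, O6, at the two ends of the chain O4, C1, C9, C7, O6. The drawing puts O4 and C7 on the same side of the C9-C1 double bond.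

Where does Si8 go? It goes to the other end of the chain: the O6-Si8 bond forms and the O4-Si8 bond breaks, in the same step. And what happens to the chain between them? Each of its bonds changes order. C1-O4 rises to a double bond, and C7-C9 rises to a double bond. O6-C7 drops to a single bond, and C9-C1 drops to a single bond. What does the product hold that is new? The carbonyl group now stands at C1, beside the trifluoromethyl group, and the silyl enol ether oxygen, O6, stands on C7, beside the difluoromethyl group.

B3LYP-D3(BJ)/def2-SVP for energies, geometries and harmonic frequencies alike, an ideal gas at 298.15 K and 1 atm; in this class one molecule passes through the saddle point, and barriers count from the reactant at its lowest located minimum. Added here are the changes in zero-point energy and thermal enthalpy and the entropy term, which is minus the temperature times the change in entropy. A correction of +1.4 kcal/mol leads from 11.0 kcal/mol in electronic energy to 12.4 kcal/mol in free energy. The entropy term alone comes to +2.1 kcal/mol: a single molecule keeps its translation and nearly all its rotation on the way to the saddle point. 106 reactions of the class are counted: their median correction is +1.2 kcal/mol, and four of five run from +0.4 kcal/mol to +2.2 kcal/mol; here it lies inside that range. A margin of 1.0 kcal/mol around the electronic barrier plus 1.2 kcal/mol took in at least four in five of these reactions: keep it for a further reaction. For this reaction the sum is 12.2 kcal/mol, the computed barrier 12.4 kcal/mol: a gap of 0.2 kcal/mol, inside the margin.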